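`C[S:9]c1cc(F)cc(F)c1.C[C:6](=[O:8])[O:4][OH:5]`

Sulfur S9 carries a methyl group and a benzene ring with two fluorine atoms, both meta to the sulfur, in the reaction as drawn: `C[S:9]c1cc(F)cc(F)c1.C[C:6](=[O:8])[O:4][OH:5]>>C[S@:9](c1cc(F)cc(F)c1)=[O:5].C[C:6]([OH:8])=[O:4]`. As drawn, from left to right, this step is an oxidation of a sulfide or thiophene at sulfur by a peracid.

Take the sulfide partner on its own. S9 has two single bonds, one to the methyl carbon and one to a ring carbon, and it holds no oxygen. The fluorine atoms are bonded to ring carbons, and neither is bonded to S9 or to the ring carbon that bears it.

Now the peracid, which is peracetic acid. Its carbon C6 carries a methyl group, a double bond to O8 and a single bond to O4. O4 is bonded to O5, and O5 carries H5, the hydrogen at the end of the chain. The weak-looking link for anyone who handles these reagents is that oxygen-oxygen single bond, O5-O4, and it is one of the bonds that must break. O5-H5 breaks as well, so O5 ends up with neither of its old partners.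

Two bonds form: S9-O5 and H5-O8. At C6, C6-O8 drops to a single bond and O4-C6 rises to a double bond. Neither the methyl groups nor the ring take part in any of these changes, and no atom in the drawn structures has a formal charge.

The sulfur product is drawn with a defined configuration at S9, and the other product is acetic acid.

Geometries from B3LYP-D3(BJ)/def2-SVP; on them electronic energies in the gas phase, barriers from the separated molecules. Between B3LYP-D3(BJ)/def2-SVP and ωB97M-V/def2-TZVP this step's barrier moves by +10.8 kcal/mol: from 7.6 kcal/mol to 18.4 kcal/mol. Among the 56 steps of its class computed alike the median move is +10.6 kcal/mol; between +9.7 kcal/mol and +12.2 kcal/mol lie eight of ten: this step lies inside that span. For a next step of this class computed alike: add the class's median to the barrier at B3LYP-D3(BJ)/def2-SVP and allow for 1.6 kcal/mol: so near the sum came to the barrier at ωB97M-V/def2-TZVP in eight of ten or more of these steps. For this step the sum is 18.2 kcal/mol and the barrier at ωB97M-V/def2-TZVP 18.4 kcal/mol: 0.2 kcal/mol apart, within the allowance.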